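In `C[S@@:8](=[O:5])[C:3]1(c2ccc(C#N)cc2)CC[CH2:7]1>>C[S:8][OH:5].N#Cc1ccc([C:3]2=[CH:7]CC2)cc1`, the bonds to be made and broken are H7-O5, which forms, and H7-C7 and C3-S8, which break. As drawn, from left to right, this step is a sulfoxide syn elimination.

What is the reactant? It is one molecule, `C[S@@](=O)C1(c2ccc(C#N)cc2)CCC1`, built on a four-membered carbon ring.

What sits at C3? This ring carbon bears no hydrogen. Its four neighbours are S8, C7, a ring methylene and a benzene ring that carries a cyano group para to the point of attachment.

What sits at sulfur? S8 bears C3, a methyl group and O5, drawn as a double bond to oxygen, and the drawing fixes the configuration at this sulfur. O5 has S8 as its one neighbour and bears no hydrogen.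

What sits at C7? This ring carbon is a methylene bearing H7 and a second hydrogen, and it is bonded to C3 and to the remaining ring methylene. The reacting atoms are linked in one chain, O5, S8, C3, C7, H7, and its two ends are the atoms joined by the new bond.

What is new in the products? The step gives two molecules, `C[S:8][OH:5]` and `N#Cc1ccc([C:3]2=[CH:7]CC2)cc1`. In the sulfur product, O5 now bears the former H7, and S8 bears the methyl group and O5 through single bonds. In the ring product, C7-C3 rises to a double bond, which makes the ring a cyclobutene, with C3 bearing the benzene ring and C7 one hydrogen.

Gas phase, electronic energies, barriers from the reactant at its lowest located minimum; the geometries come from B3LYP-D3(BJ)/def2-SVP. This step's barrier is 21.7 kcal/mol at B3LYP-D3(BJ)/def2-SVP and 37.1 kcal/mol at ωB97M-V/def2-TZVP: it moves by +15.4 kcal/mol. The moves of 121 steps computed alike in its class have the median +12.1 kcal/mol; eight of ten of those steps lie between +10.0 kcal/mol and +14.5 kcal/mol: this step lies over the upper end of that span. For a next step computed alike expect the barrier at ωB97M-V/def2-TZVP within 2.4 kcal/mol of its barrier at B3LYP-D3(BJ)/def2-SVP plus the class's median: among the steps counted the allowance covered eight of ten or more. The bare distance between this step's two barriers is 15.4 kcal/mol; counting the median in, the sum is 33.8 kcal/mol, the distance 3.3 kcal/mol: outside the allowance. This step belongs to the 121 steps counted.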